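In `Fc1ccccc1[S@@:3]([S:9][CH3:1])=[O:4]`, S3 carries three groups: an aryl ring, the oxygen O4 and the sulfur S9. The ring bears fluorine on the carbon next to the one bonded to S3. S9 has one other neighbour, the methyl carbon C1, and H1 is one of the three hydrogens on C1. The reacting atoms thus form a chain: O4 stands on S3, S3 on S9, S9 on C1, and C1 holds H1.

What does the step do with this chain? The reaction as drawn is `Fc1ccccc1[S@@:3]([S:9][CH3:1])=[O:4]>>[CH2:1]=[S:9].Fc1ccccc1[S:3][OH:4]`. H1 leaves C1 and ends on O4: the H1-C1 bond breaks and the H1-O4 bond forms. The S9-S3 bond breaks as well, C1-S9 rises to a double bond, and S3-O4 drops to a single bond.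

The step drawn here, read from left to right, is a syn elimination of a thiosulfinate over five centres, giving a thiocarbonyl compound and a sulfenic acid.

How high is the barrier of this step, and what is its reaction energy? Here the level is B3LYP-D3(BJ)/def2-SVP in the gas phase, energies are told in electronic energy and a barrier is measured from the reactant at its lowest located minimum, save where something else is named. The saddle point and the minima on both sides were optimised at B3LYP-D3(BJ)/def2-SVP, and each of the other levels here is a single point on those geometries. For the step itself, the calculation finds a 17.9 kcal/mol barrier above the reactant at its lowest located minimum, in electronic energy at B3LYP-D3(BJ)/def2-SVP in the gas phase. Between the two sides it has a reaction energy of 20.3 kcal/mol between the separate, relaxed molecules of the two sides, in electronic energy at B3LYP-D3(BJ)/def2-SVP in the gas phase.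

What happens to these numbers when the functional stays and the basis set changes? On those geometries the step has a 22.4 kcal/mol barrier above the reactant at its lowest located minimum, in electronic energy at B3LYP-D3(BJ)/6-31G(d)//B3LYP-D3(BJ)/def2-SVP in the gas phase. In terms of the shift, going from B3LYP-D3(BJ)/def2-SVP to B3LYP-D3(BJ)/6-31G(d)//B3LYP-D3(BJ)/def2-SVP, in electronic energy in the gas phase, raises the barrier, counted from the reactant at its lowest located minimum, by 4.5 kcal/mol. For the two sides there is a reaction energy of 23.7 kcal/mol between the separate, relaxed molecules of the two sides, in electronic energy at B3LYP-D3(BJ)/6-31G(d)//B3LYP-D3(BJ)/def2-SVP in the gas phase.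

What if functional and basis set both change? On the same geometries the step has a 26.6 kcal/mol barrier above the reactant at its lowest located minimum, in electronic energy at PBE0-D3(BJ)/def2-TZVP//B3LYP-D3(BJ)/def2-SVP in the gas phase. As a shift, going from B3LYP-D3(BJ)/def2-SVP to PBE0-D3(BJ)/def2-TZVP//B3LYP-D3(BJ)/def2-SVP, in electronic energy in the gas phase, raises the barrier, counted from the reactant at its lowest located minimum, by 8.7 kcal/mol. The two sides stand apart by a reaction energy of 31.9 kcal/mol between the separate, relaxed molecules of the two sides, in electronic energy at PBE0-D3(BJ)/def2-TZVP//B3LYP-D3(BJ)/def2-SVP in the gas phase.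

And a change of functional alone, with the basis set of the geometry's level? The step now shows a 21.2 kcal/mol barrier above the reactant at its lowest located minimum, in electronic energy at ωB97X-D/def2-SVP//B3LYP-D3(BJ)/def2-SVP in the gas phase. Its two sides are separated by a reaction energy of 17.0 kcal/mol between the separate, relaxed molecules of the two sides, in electronic energy at ωB97X-D/def2-SVP//B3LYP-D3(BJ)/def2-SVP in the gas phase. The shift is the last entry for this saddle point: going from B3LYP-D3(BJ)/def2-SVP to ωB97X-D/def2-SVP//B3LYP-D3(BJ)/def2-SVP, in electronic energy in the gas phase, raises the barrier, counted from the reactant at its lowest located minimum, by 3.3 kcal/mol.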